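`CN1[CH2:6][C:7](F)=[C:3](C)[CH2:9]1>>Cn1[cH:6][c:7](F)[c:3](C)[cH:9]1.[H][H]`

`CC(C)[C:7]1=[C:3](C)[CH2:9]N(C)[CH2:6]1>>CC(C)[c:7]1[c:3](C)[cH:9]n(C)[cH:6]1.[H][H]`

The two reactions drawn here belong to one class: read from left to right, each is a loss of dihydrogen from a five-membered ring (a 1,4-elimination across the ring).

The single change between the two structures is the group on C7: a fluorine atom in the fluoro member, an isopropyl group in the isopropyl member. Each reactant is a five-membered ring of one nitrogen and four carbons, running from the nitrogen through C6, C7, C3 and C9 back to the nitrogen. The nitrogen carries a methyl group, C3 carries a second methyl group, and C6 and C9 are the methylene carbons on either side of the nitrogen. C7 and C3 share the ring's one double bond. In both members the same bonds change: H6-C6 breaks, C9-H9 breaks, and the new bond H6-H9 forms. In the product ring, drawn with alternating bonds, C7-C3 drops to a single bond, while C6-C7 and C3-C9 each rise to a double bond. C7 makes or breaks no bond to hydrogen; it stands next to C6, one of the two carbons that give up a hydrogen, and two bonds from C9, the other. The products are dihydrogen and a pyrrole that keeps the methyl group on nitrogen, the methyl group on C3 and, on C7, the fluorine atom of the fluoro member or the isopropyl group of the isopropyl member.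

Two barriers that lie 1.0 kcal/mol or less apart count as too close to call; either member's barrier starts from the reactant at its lowest located minimum; one set of geometries, from the gas phase, serves both media; the barriers are given in electronic energy, all of them at B3LYP-D3(BJ)/def2-SVP.

In the gas phase one finds a barrier of 48.4 kcal/mol for the fluoro member and of 46.3 kcal/mol for the isopropyl member, a gap of 2.1 kcal/mol with the isopropyl member as the lower.

The barriers in a conductor-like polarizable continuum model of toluene are 47.8 kcal/mol for the fluoro member and 45.7 kcal/mol for the isopropyl member: the two lie 2.1 kcal/mol apart, and the isopropyl member has the lower barrier.

With the change of medium the fluoro member's barrier moves by -0.6 kcal/mol and the isopropyl member's by -0.6 kcal/mol: taken as the isopropyl member's barrier less the fluoro member's, the gap is -2.1 kcal/mol before the change and after, the same to the tenth.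

Among 213 counted pairs that 178 reactions of the class form, 0.4 kcal/mol is the median size of a barrier's move and 0.1 kcal/mol that of a gap's; eight of ten gaps move by 0.1 kcal/mol or less; where the gap is called in the gas phase, in 60 pairs, the order holds in the conductor-like model of toluene in 53, turns in none and is too close to call in 7; this pair is among those counted.

As for a further pair of this class, the gap in the conductor-like model of toluene is usually found within 0.1 kcal/mol of the gap in the gas phase; the barriers themselves move at least twice as far: 0.4 kcal/mol in the median against 0.1 kcal/mol; these numbers leave aside how near the continuum model comes to the truth.

Worked on this pair: a move of 0.0 kcal/mol, within the allowance of 0.1 kcal/mol; the isopropyl member has the lower barrier in the gas phase and in the conductor-like model of toluene alike: the order holds.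

How often such an estimate holds was counted on some computed cases of the class; for further cases it may hold less often.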